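What do the drawn structures show? In `C=C[S:1]CC` the sulfur S1 carries a vinyl group on one side and an ethyl group on the other. In `C[C:4](=[O:9])[O:2][OH:6]` the carbon C4 bears a methyl group, the doubly bonded oxygen O9 and the oxygen O2, which is joined to O6, and O6 carries H6. The products are `C=C[S@:1](CC)=[O:6]` and `C[C:4]([OH:9])=[O:2]`.

Which bonds have to change? S1-O6 forms and H6-O9 forms. O6-H6 breaks and O6-O2 breaks. All of this happens in the same step.

How high would one place the climb from the structures alone? The forecaster reasoned that the ethyl group should make sulfur a good nucleophile, while the vinyl group should draw some density away from it. It reasoned that the moving proton would help to neutralise the charge that develops. For the reaction energy the forecaster argued that a weak peroxide bond would be traded for a strong bond between sulfur and oxygen, and that the peracid would become a more stable acid. It expected the partial loss of vinyl conjugation to trim the release slightly.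

Before any energy a convention is needed: the level is ωB97M-V/def2-TZVP//B3LYP-D3(BJ)/def2-SVP in the gas phase and the energies are given in electronic energy, unless something else is named; a barrier is counted from the separated molecules. The saddle point then stands at a barrier of 16.6 kcal/mol in electronic energy above the separated molecules at ωB97M-V/def2-TZVP//B3LYP-D3(BJ)/def2-SVP in the gas phase. On this height, the blind forecast of 14.0 kcal/mol for the barrier in electronic energy above the separated molecules at ωB97M-V/def2-TZVP//B3LYP-D3(BJ)/def2-SVP in the gas phase was 2.6 kcal/mol too low.

What lies on the far side? The products come out with a reaction energy of -43.2 kcal/mol in electronic energy between the separate, relaxed molecules of the two sides at ωB97M-V/def2-TZVP//B3LYP-D3(BJ)/def2-SVP in the gas phase. The blind forecast of -50.0 kcal/mol for the reaction energy in electronic energy between the separate, relaxed molecules of the two sides at ωB97M-V/def2-TZVP//B3LYP-D3(BJ)/def2-SVP in the gas phase was 6.8 kcal/mol too low.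

What does the kind of energy do to the barrier? As for zero-point energy, going from electronic energy to electronic energy with zero-point energy at B3LYP-D3(BJ)/def2-SVP in the gas phase moves the barrier, counted from the separated molecules, by 0.4 kcal/mol, which counts as about the same. The enthalpy of activation is the difference in enthalpy between the transition state and the starting point of the count, thermal terms included. Here going from electronic energy to enthalpy at B3LYP-D3(BJ)/def2-SVP in the gas phase moves the barrier, counted from the separated molecules, by 0.2 kcal/mol, which counts as about the same. With free energy the same saddle point appears as a barrier of 26.4 kcal/mol in free energy (harmonic, 1 atm) above the separated molecules at ωB97M-V/def2-TZVP//B3LYP-D3(BJ)/def2-SVP in the gas phase. Treating the low modes differently leads to a barrier of 28.2 kcal/mol in free energy (low modes after Grimme, 1 atm) above the separated molecules at ωB97M-V/def2-TZVP//B3LYP-D3(BJ)/def2-SVP in the gas phase. Changing the standard state as well leaves a barrier of 26.3 kcal/mol in free energy (low modes after Grimme, 1 M) above the separated molecules at ωB97M-V/def2-TZVP//B3LYP-D3(BJ)/def2-SVP in the gas phase.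

From where is the barrier counted? The two partners can form a complex, and from there the calculation finds a barrier of 21.2 kcal/mol in electronic energy above the complex of the two partners at ωB97M-V/def2-TZVP//B3LYP-D3(BJ)/def2-SVP in the gas phase. In free energy the same starting point yields a barrier of 20.8 kcal/mol in free energy (low modes after Grimme, 1 atm) above the complex of the two partners at ωB97M-V/def2-TZVP//B3LYP-D3(BJ)/def2-SVP in the gas phase.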